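Question: in the step `COC(=O)C[C@:5]12O[C@H:3]([CH:7]=[CH:4]1)[C:6](C(F)(F)F)=[C:2]2C(F)(F)F>>COC(=O)C[c:5]1o[cH:3][c:6](C(F)(F)F)[c:2]1C(F)(F)F.[CH:4]#[CH:7]`, which bonds are gone, which change their order, and what sits at the reacting atoms?

C5 carries a methylene group that leads to a methyl ester, and its neighbour C2 carries a trifluoromethyl group. C6 carries a second trifluoromethyl group and is double-bonded to C2. C3, C4 and C7 each carry one hydrogen. The reactant is a bicycle with C5 and C3 as its bridgeheads, joined by three bridges: the oxygen atom, the two-carbon unit of C4 and C7, and the two-carbon unit of C2 and C6. The product side holds two molecules: the substituted furan, built from C5, C2, C6, C3 and the oxygen atom, and the alkyne, built from C4 and C7.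

As drawn, from left to right, this step is a retro-Diels-Alder loss of an alkyne from a 7-oxanorbornadiene to a furan.

Two bonds break: C5-C4 and C3-C7. They are the two single bonds that tie the bridge of C4 and C7 to the bridgeheads. No pair of atoms on the product side is newly bonded. C5-C2 and C6-C3, single in the reactant, each rise to a double bond when the furan is written with alternating bonds. C2-C6, double in the reactant, drops to a single bond in that drawing. C7-C4, double in the reactant, rises to the triple bond of the alkyne. In the furan, C5 is bonded to the oxygen atom, to C2 and to the methylene carbon; C3 is bonded to the oxygen atom, to C6 and to its hydrogen.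

The two levels differ in how the energy is computed, not in the structures: the geometries are those of B3LYP-D3(BJ)/def2-SVP; by reaction energy is meant the difference between the separate, relaxed molecules of the two sides; all energies are electronic energies in the gas phase. For this step the calculation gives a reaction energy of 11.0 kcal/mol at M06-2X/def2-TZVP and of 15.6 kcal/mol at ωB97M-V/def2-TZVP: a shift of +4.6 kcal/mol. Among the 242 steps counted for this class, the median shift is +4.5 kcal/mol, with eight of ten between +3.7 kcal/mol and +5.5 kcal/mol; among those counted, this step lies inside that span. For a further step in this class, add 4.5 kcal/mol to the value at M06-2X/def2-TZVP, and the result estimates that step's reaction energy at ωB97M-V/def2-TZVP, allowing 1.0 kcal/mol, as far as that span reaches from the median; it is the shift's spread that the margin measures: how near either level comes to the true value is another matter. This step by the rule: 11.0 kcal/mol plus 4.5 kcal/mol comes to 15.5 kcal/mol; the value computed at ωB97M-V/def2-TZVP is 15.6 kcal/mol; the two values lie 0.1 kcal/mol apart, inside the margin.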